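Look at what the ring on the left of this scheme carries, and at what stands next to each of its atoms: `CC(C)(C)O[C:2]1=[CH:9][C:5](=O)[C@@H:3]1C#N>>CC(C)(C)O/[C:2]([CH:9]=[C:5]=O)=[CH:3]\C#N`.

As drawn, from left to right, this step is an electrocyclic ring opening of a cyclobutenone to a vinylketene.

What do you have on the left? A ring of four carbons: C2, C9, C5 and C3, joined in that order, with C3 closing back onto C2. C2 carries the oxygen of a tert-butoxy group and is double-bonded to C9, which bears one hydrogen. C5 is the carbonyl carbon, with its oxygen attached by a double bond and no other substituent. C3 is the saturated carbon of the ring: it bears one hydrogen and the cyano group, and it is a stereocentre as drawn. Notice the neighbours of the carbonyl carbon: C9 on one side, C3 on the other. Notice too that the two substituents stand on adjacent ring atoms, C2 and C3.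

Which bond is lost? C5-C3 breaks: this is the single bond between the carbonyl carbon and the carbon bearing the cyano group. Does any new connection appear between atoms that were apart? No: the list of changes holds no bond that forms. What happens to the remaining ring bonds? C5-C9 rises to a double bond. C2-C3 rises to a double bond. C9-C2 drops to a single bond.

What is new on the right? The ring has opened to a chain. C5 now bears two double bonds, one to its oxygen and one to C9. C3, with its hydrogen and cyano group, is no stereocentre now. As drawn, the cyano group stands on the same side of C2-C3 as the tert-butoxy oxygen.

In this class one molecule passes through the saddle point; level, geometries and harmonic frequencies: B3LYP-D3(BJ)/def2-SVP; an ideal gas, 298.15 K, 1 atm; barriers count from the minimum at the reactant end of the path.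

From electronic to Gibbs free energy a barrier adds three changes: zero-point energy, thermal enthalpy, and entropy times minus the temperature.

This reaction's barrier: 16.5 kcal/mol in electronic energy, 15.0 kcal/mol in free energy; the correction is -1.5 kcal/mol.

Over 96 counted reactions of the class: a median of -1.4 kcal/mol, -2.0 kcal/mol to -1.0 kcal/mol for four in five; here it lies inside that range.

Taking 1.4 kcal/mol off the electronic barrier of each of these reactions gave the one in free energy to within 0.6 kcal/mol in at least four cases in five: the margin to keep.

Here: 15.1 kcal/mol with the median correction, 15.0 kcal/mol by the calculation: 0.1 kcal/mol apart, inside the margin.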